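What could the forecaster see, and what was hidden from it? It saw the drawn structures, `C=C[C:2](=O)/[N:8]=[CH:5]/N` going to `C=C[CH:2]=O` and `[N:8]#[C:5]N`, the list of bonds that change, and the question. It saw no number of the calculation. From the drawing alone anyone can read the bookkeeping. H5 sits on C5 in the reactant and on C2 in the aldehyde. C2-H5 forms, C5-H5 breaks and C2-N8 breaks. The four reacting atoms C2, N8, C5 and H5 make a ring of four atoms at the transition state.

How did the reasoning go from there? The forecaster reasoned that a hydrogen bridging two atoms already joined through a third would have poor overlap, and that the crossing should therefore be costly. It thought that the new triple bond would partly pay for the conjugation given up at N8, so that the two sides should come out roughly balanced in energy. On this ground the forecaster expected a transition state in the middle of the path. The forecaster judged the barrier by analogy with four-centre eliminations from related acyl compounds. It expected C2-H5 to be partly made at the crossing, and it expected C2-N8 to be stretched beyond its starting length but still connected.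

What has to be known before anything else? That the saddle point is the right one. The optimised structure has a single imaginary frequency of 1237i cm-1, and the path has a single stage.

Which hydrogen distance does the geometry show? The migrating hydrogen stands with C2-H5 at 1.44 Å at the transition state, on its way to C2-H5 at 1.12 Å at the product end of the path. On this distance, the blind forecast of 1.45 Å for C2-H5 at the transition state came out 0.01 Å too long, which counts as a hit. Where is H5 relative to its old partner? C2-H5 at the transition state, 1.44 Å, and C5-H5, 1.42 Å, are about the same.

Next the bond between the carbonyl carbon and the nitrogen. It starts with C2-N8 at 1.41 Å at the reactant end of the path, and the saddle point has C2-N8 at 1.94 Å at the transition state. The forecast of 1.80 Å for C2-N8 came out 0.14 Å too short, which counts as a hit.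

Lengths alone leave open how far each bond has changed, and that question needs a definition: bond orders are Wiberg bond orders in the IAO basis and charges are IAO charges, at B3LYP-D3(BJ)/def2-SVP. In these terms C2-H5 has covered 43% of the way to its product bond order at the transition state, and C2-N8 has covered 63% of the way to its product bond order. For the old bond to hydrogen, C5-H5 has covered 58% of the way to its product bond order. A single figure for the whole crossing is also at hand: on average the three forming and breaking bonds stand at 55% of their change in bond order. Now the place of the saddle point on the path: the blind forecast that the transition state would be central holds: the transition state is central.

What remains is the height, and an energy needs its convention stated: unless something else is named, an energy here is an electronic energy at ωB97M-V/def2-TZVP on geometries from B3LYP-D3(BJ)/def2-SVP in the gas phase, and a barrier is counted from the minimum at the reactant end of the path. How do the two ends compare? The fragmentation comes with a 21.9 kcal/mol reaction energy in electronic energy between the minima at the two ends of the path at ωB97M-V/def2-TZVP//B3LYP-D3(BJ)/def2-SVP in the gas phase. At this level the step is more uphill than the rough balance that the forecaster expected. How high is the crossing itself? The calculation finds a 92.4 kcal/mol barrier in electronic energy above the minimum at the reactant end of the path at ωB97M-V/def2-TZVP//B3LYP-D3(BJ)/def2-SVP in the gas phase. As for the height, the blind forecast of 52.0 kcal/mol for the barrier in electronic energy above the minimum at the reactant end of the path at ωB97M-V/def2-TZVP//B3LYP-D3(BJ)/def2-SVP in the gas phase came out 40.4 kcal/mol too low.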